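`CC(C)(C)[N+:4](=[CH2:9])[O-:2].CS[C:8]#[C:1]C`

Both reactions start from the same molecule, `CC(C)(C)[N+:4](=[CH2:9])[O-:2]`, in which C9 is a methylene end double-bonded to N4 and O2 is the negatively charged oxygen on that nitrogen. Both also use a carbon-carbon triple bond, C8-C1, with a methyl group on C1. The methylthio member is drawn as `CC(C)(C)[N+:4](=[CH2:9])[O-:2].CS[C:8]#[C:1]C>>CS[C:8]1=[C:1](C)[O:2][N:4](C(C)(C)C)[CH2:9]1`, and the methoxy member as `CC(C)(C)[N+:4](=[CH2:9])[O-:2].CO[C:8]#[C:1]C>>CO[C:8]1=[C:1](C)[O:2][N:4](C(C)(C)C)[CH2:9]1`. In each, two bonds form, C9-C8 and O2-C1, C9-N4 drops to a single bond, C8-C1 drops to a double bond, and a ring of five atoms closes.

One group differs, the one on C8: methylthio in one member, methoxy in the other. Sulfur is attached to C8 in the one, oxygen in the other. This group sits directly on an atom that gains a bond, and the neighbouring C1 gains the other new bond. What does the exchange do to the barrier? Does the bond at C8 respond, the bond at C1, or both? How far has each bond come at the transition state, and where does each step end?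

Unless the sentence names something else, read every energy as electronic energy at ωB97M-V/def2-TZVP on geometries from B3LYP-D3(BJ)/def2-SVP in the gas phase and every barrier as measured from the separated molecules. In the calculation, from the methylthio member to the methoxy member the barrier in electronic energy above the separated molecules at ωB97M-V/def2-TZVP//B3LYP-D3(BJ)/def2-SVP in the gas phase goes up by 2.6 kcal/mol, from 10.4 kcal/mol to 13.0 kcal/mol.

By bond order is meant the Wiberg bond order in the IAO basis, at B3LYP-D3(BJ)/def2-SVP. At each transition state the reacting atoms form a ring of five atoms. The group stands on C8, and the bond to that carbon is the one to look at next. For this bond, C9-C8 at the transition state of the methylthio member, 2.20 Å, is longer than that bond at the transition state of the methoxy member, 2.09 Å. At the neighbouring carbon C1 the new bond is O2-C1, and there O2-C1 at the transition state of the methylthio member, 2.10 Å, is shorter than that bond at the transition state of the methoxy member, 2.29 Å. How evenly do the two bonds change within one structure? The computed bond orders give this for one member: C9-C8 and O2-C1 are about equally far along at the transition state of the methylthio member. Set side by side, the two members are about the same in the share of its change in bond order that C9-C8 has made and the share of its change in bond order that O2-C1 has made, all at the transition state. And where on the path do these structures stand? The transition state is early in both members.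

Both steps end at the five-membered rings `CSC1=C(C)ON(C(C)(C)C)C1` and `COC1=C(C)ON(C(C)(C)C)C1`, and the reaction energy in electronic energy between the separate, relaxed molecules of the two sides at ωB97M-V/def2-TZVP//B3LYP-D3(BJ)/def2-SVP in the gas phase for the methoxy member, -54.2 kcal/mol, is lower than that for the methylthio member, -51.7 kcal/mol. A second pair of barriers stands beside the pair already given: the barrier in electronic energy above the separated molecules at B3LYP-D3(BJ)/def2-SVP in the gas phase for the methylthio member, 5.8 kcal/mol, is lower than that for the methoxy member, 8.2 kcal/mol.

Does the barrier go along with the O2-C1 distance at the transition state here?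

In this pair the lower barrier in electronic energy above the separated molecules at ωB97M-V/def2-TZVP//B3LYP-D3(BJ)/def2-SVP in the gas phase goes with the shorter O2-C1 distance at the transition state.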